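A: The forecaster could see the structures, the bonds that change, the level and the medium. It could not see any number of the calculation. The step as drawn is `CCC(=O)[C:3]1=[CH:7][CH2:9][C:4](=[O:1])[C@H:5]1C>>CCC(=O)/[C:3]([CH:7]=[CH2:9])=[CH:5]/C.[C-:4]#[O+:1]`.

B: What stands on the left?

A: A five-membered ring ketone. C4 carries the carbonyl oxygen O1 and is bonded to C9 and to C5. C5 bears a methyl group, C3 bears the propanoyl group, and C3 is double-bonded to C7.

B: And on the right?

A: An open chain and carbon monoxide. C9-C4 and C5-C4 both break, C9-C7 and C3-C5 rise to double bonds, and C7-C3 drops to a single bond. C4 leaves with O1, and C4-O1 rises to a triple bond. The step drawn here, read from left to right, is a cheletropic loss of carbon monoxide from a cyclic ketone to a diene.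

B: How did the forecaster get from those structures to a barrier?

A: The forecaster judged the ring ketone to be stable. It reasoned that conjugation of the new diene with the propanoyl group should help somewhat. It thought the methyl on C5 should help as well. The forecaster inferred a figure for the barrier from these points.

B: And the two lengths?

A: The forecaster reasoned that C5 was the more substituted carbon. It argued that C5 stood next to the acyl-bearing C3. It expected C5-C4 to stretch further than C9-C4.

B: What look did it give the saddle point?

A: The forecaster pictured both bonds stretched with the carbon monoxide still attached. It concluded that the transition state should be central.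

B: Then to the calculation. What happens to C9-C4?

A: The calculation takes this bond from a C9-C4 distance of 1.54 Å at the reactant end of the path to a C9-C4 distance of 2.55 Å at the transition state. The forecast of 2.05 Å for C9-C4 was 0.50 Å too short.

B: And the other bond?

A: The optimised structures span a C5-C4 distance of 1.54 Å at the reactant end of the path to a C5-C4 distance of 1.86 Å at the transition state. The forecast of 2.25 Å for C5-C4 was 0.39 Å too long. C5-C4 at the transition state, 1.86 Å, is shorter than C9-C4, 2.55 Å.

B: What is the look of the saddle point, then?

A: By bond order is meant the Wiberg bond order in the IAO basis, by charge the IAO charge, at B3LYP-D3(BJ)/def2-SVP. The two breaking bonds show a bond order of 0.22 for C9-C4 at the transition state and a bond order of 0.55 for C5-C4. C9-C4 has covered 77% of the way to its product bond order, and C5-C4 has covered 42% of the way to its product bond order. At the transition state, C5-C4 is less advanced than C9-C4. On average the two breaking bonds stand at 60% of their change in bond order at the transition state, and the step carries a synchronicity of 0.71 at the transition state. The blind forecast that the transition state would be central holds: this is a central transition state.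

B: How do the chain and the leaving group look at that point?

A: The chain shows a bond order of 1.61 for C9-C7 at the transition state, a bond order of 1.25 for C3-C5 and a bond order of 1.29 for C7-C3. The leaving group shows a bond order of 2.27 for C4-O1. Along the path the bonds change in one stage.

B: What does the path cost?

A: Energies are given in free energy (harmonic, 1 M) at ωB97M-V/def2-TZVP//B3LYP-D3(BJ)/def2-SVP in the gas phase, unless something else is named, and a barrier is counted from the minimum at the reactant end of the path. The two ends are separated by a reaction energy of 17.9 kcal/mol in free energy (harmonic, 1 M) between the minima at the two ends of the path at ωB97M-V/def2-TZVP//B3LYP-D3(BJ)/def2-SVP in the gas phase. On the geometries optimised at B3LYP-D3(BJ)/def2-SVP, the saddle point's and those of the minima on both sides, the barrier in free energy (harmonic, 1 M) above the minimum at the reactant end of the path in the gas phase comes to 51.1 kcal/mol at B3LYP-D3(BJ)/def2-SVP, 49.8 kcal/mol at B3LYP-D3(BJ)/6-31G(d), 47.2 kcal/mol at B3LYP-D3(BJ)/def2-TZVP, 59.5 kcal/mol at ωB97X-D/def2-SVP and 53.9 kcal/mol at ωB97M-V/def2-TZVP. The blind forecast of 41.0 kcal/mol for the barrier in free energy (harmonic, 1 M) above the minimum at the reactant end of the path at ωB97M-V/def2-TZVP//B3LYP-D3(BJ)/def2-SVP in the gas phase was 12.9 kcal/mol too low.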